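As drawn, the diene `[CH2:4]=[CH:3]/[CH:5]=[CH:6]/Cl` carries a chlorine atom on C6, while its other terminus, C4, is an unsubstituted methylene end. In the partner `O=C1[CH:7]=[CH:8]C(=O)N1C1CC1`, the alkene carbons C7 and C8 each sit next to a carbonyl group of a five-membered imide ring, whose nitrogen bears a cyclopropyl group. Two bonds form, C4-C7 and C6-C8. C4-C3, C5-C6 and C7-C8 each drop to a single bond, and C3-C5 rises to a double bond. At the endo transition state the reacting atoms make up a ring of six atoms, and the product is `O=C1[C@@H]2[C@H](Cl)C=CC[C@@H]2C(=O)N1C1CC1`.

From the structures alone, the forecaster reasoned that the two carbonyl groups would activate the alkene strongly. It reasoned that the chlorine on C6 should slow the reaction somewhat against an unsubstituted diene. The forecaster assumed that the cost of bringing the diene into its reactive conformation would be part of a barrier counted from the separated molecules. For the reaction energy, the forecaster argued that the exchange of two pi bonds for two sigma bonds should release much energy, and it expected the fused ring and the chlorine-bearing carbon beside the ring fusion to take a small part of that back.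

A convention is needed to quote any energy: barriers are counted from the separated molecules; unless something else is named they are given in electronic energy, in the gas phase, at ωB97M-V/def2-TZVP//B3LYP-D3(BJ)/def2-SVP. In that convention the saddle point has a barrier in electronic energy above the separated molecules at ωB97M-V/def2-TZVP//B3LYP-D3(BJ)/def2-SVP in the gas phase that comes to 12.7 kcal/mol. On the height of the saddle point, the blind forecast of 18.0 kcal/mol for the barrier in electronic energy above the separated molecules at ωB97M-V/def2-TZVP//B3LYP-D3(BJ)/def2-SVP in the gas phase came out 5.3 kcal/mol too high. The product side is described by a reaction energy of -49.3 kcal/mol in electronic energy between the separate, relaxed molecules of the two sides at ωB97M-V/def2-TZVP//B3LYP-D3(BJ)/def2-SVP in the gas phase. The blind forecast of -31.0 kcal/mol for the reaction energy in electronic energy between the separate, relaxed molecules of the two sides at ωB97M-V/def2-TZVP//B3LYP-D3(BJ)/def2-SVP in the gas phase came out 18.3 kcal/mol too high.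

The same saddle point can be counted from another starting point. The two partners form a complex, and from there the calculation finds a barrier in electronic energy above the complex of the two partners at ωB97M-V/def2-TZVP//B3LYP-D3(BJ)/def2-SVP in the gas phase that comes to 15.4 kcal/mol.

The level of theory is the next variable, with the geometries left untouched: with the saddle point and the minima on both sides kept as optimised at B3LYP-D3(BJ)/def2-SVP, the barrier in electronic energy above the separated molecules in the gas phase comes to 5.6 kcal/mol at B3LYP-D3(BJ)/def2-SVP, 12.2 kcal/mol at M06-2X/def2-TZVP, 3.8 kcal/mol at PBE0-D3(BJ)/def2-SVP, 10.4 kcal/mol at ωB97X-D/def2-SVP and 12.7 kcal/mol at ωB97M-V/def2-TZVP. Against the level of the geometry itself, in electronic energy in the gas phase, the change from B3LYP-D3(BJ)/def2-SVP to M06-2X/def2-TZVP//B3LYP-D3(BJ)/def2-SVP raises the barrier, counted from the separated molecules, by 6.7 kcal/mol. For the second functional, in electronic energy in the gas phase, the change from B3LYP-D3(BJ)/def2-SVP to ωB97X-D/def2-SVP//B3LYP-D3(BJ)/def2-SVP raises the barrier, counted from the separated molecules, by 4.9 kcal/mol. For the third, in electronic energy in the gas phase, the change from B3LYP-D3(BJ)/def2-SVP to PBE0-D3(BJ)/def2-SVP//B3LYP-D3(BJ)/def2-SVP lowers the barrier, counted from the separated molecules, by 1.7 kcal/mol.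

The medium comes last. For the polar solvent, going from the gas phase to a conductor-like polarizable continuum model of acetonitrile at B3LYP-D3(BJ)/def2-SVP, in electronic energy, lowers the barrier, counted from the separated molecules, by 1.1 kcal/mol. With the other treatment of that solvent, going from the gas phase to the SMD (solvation model based on density) continuum model of acetonitrile at B3LYP-D3(BJ)/def2-SVP, in electronic energy, moves the barrier, counted from the separated molecules, by 0.7 kcal/mol, which counts as about the same. For toluene, going from the gas phase to the SMD (solvation model based on density) continuum model of toluene at B3LYP-D3(BJ)/def2-SVP, in electronic energy, moves the barrier, counted from the separated molecules, by 0.4 kcal/mol, which counts as about the same.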